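`[CH3:6][OH:3].FC(F)[C:4](c1ccccn1)=[O:8]>>[CH2:6]=[O:3].FC(F)[C@@H:4](c1ccccn1)[OH:8]`

`[CH3:6][OH:3].FC(F)[C:4](C1CCC1)=[O:8]>>[CH2:6]=[O:3].FC(F)[C@H:4](C1CCC1)[OH:8]`

The pair shown is made of two reactions of a single class: from left to right as drawn, an uncatalysed transfer of two hydrogens from an alcohol to a carbonyl group each time.

One change between the two structures: the group on C4. The 2-pyridyl member has a six-membered ring there, joined through the ring carbon next to the ring nitrogen; the cyclobutyl member has a four-membered ring of carbons. The remaining atoms are drawn alike in both members. Left-hand side: methanol, with H6 on C6 and H3 on O3, plus a ketone. Its carbonyl carbon C4 is double-bonded to O8 and also carries a difluoromethyl group beside the changed group. Right-hand side: formaldehyde plus an alcohol. New on the right: H6-C4 and H3-O8. Gone from the left: H6-C6 and O3-H3. C6-O3 rises to a double bond, and C4-O8 drops to a single bond. Net count for the atoms: C4 goes from three neighbours to four, O3 ends up with no hydrogen, and C6 ends up with two. Note to self on position: the changed group stands directly on C4, an atom whose bonds change, on both sides of the arrow. In the 2-pyridyl member the ring nitrogen is further off, two bonds from C4.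

The same structures, those optimised at B3LYP-D3(BJ)/def2-SVP, are used at both levels; a difference of 1.0 kcal/mol or less is too close to call; above that, the lower reaction energy is the more negative or less positive one; either member's reaction energy is a difference between the separate, relaxed molecules of the two sides: right-hand side less left-hand side; gas phase and electronic energy are common to the four reaction energies.

At B3LYP-D3(BJ)/def2-SVP the reaction energy of the 2-pyridyl member is -1.5 kcal/mol and that of the cyclobutyl member 1.4 kcal/mol, so that the 2-pyridyl member lies 2.9 kcal/mol lower.

Taken at ωB97M-V/def2-TZVP, the reaction energy is -1.2 kcal/mol in the 2-pyridyl member's case and 1.4 kcal/mol in the cyclobutyl member's: the 2-pyridyl member is lower in reaction energy by 2.6 kcal/mol.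

Run the cyclobutyl member's reaction forwards and the 2-pyridyl member's backwards, on paper: the energy of that exchange is the cyclobutyl member's reaction energy less the 2-pyridyl member's.

The 2-pyridyl member's reaction energy shifts by +0.3 kcal/mol between B3LYP-D3(BJ)/def2-SVP and ωB97M-V/def2-TZVP; the cyclobutyl member's shifts by 0.0 kcal/mol: the difference goes from +2.9 kcal/mol to +2.6 kcal/mol, a change of 0.3 kcal/mol.

From 225 reactions of this class 249 pairs were formed and counted: signs aside, the median is 0.6 kcal/mol for a reaction energy's shift and 0.5 kcal/mol for a difference's change, and 1.2 kcal/mol bounds the change in eight pairs out of ten; for the 157 pairs that can be ranked at B3LYP-D3(BJ)/def2-SVP, the ranking at ωB97M-V/def2-TZVP is the same in 139, reversed in none and too close to call in 18; that count includes this pair.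

Given a further pair from this class, take the difference at ωB97M-V/def2-TZVP to be its value at B3LYP-D3(BJ)/def2-SVP: within 1.2 kcal/mol of that value eight times out of ten; the ranking is kept in 139 of 157 ranked pairs; the 0.5 kcal/mol of a difference compares with 0.6 kcal/mol for a reaction energy on its own: larger, though not double; the counts compare one setting with the other and give no verdict on either level.

This pair's own difference changes by 0.3 kcal/mol between the two settings, within the rule's 1.2 kcal/mol; and the 2-pyridyl member keeps the lower reaction energy from B3LYP-D3(BJ)/def2-SVP to ωB97M-V/def2-TZVP.

How often such an estimate holds was counted on some computed cases of the class; for further cases it may hold less often.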